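`[Cl:7][C:2][Cl:1].COC(=O)C[C:4]#[C:6]C(F)(F)F`

On C2 sit two chlorine atoms, Cl1 and Cl7, and nothing else. C4 and C6 are the two ends of a carbon-carbon triple bond, and they carry different groups: C4 bears a methylene group joined to a methyl ester, and C6 bears a trifluoromethyl group. No hydrogen stands on any of these three carbons. The step as drawn: `[Cl:7][C:2][Cl:1].COC(=O)C[C:4]#[C:6]C(F)(F)F>>COC(=O)C[C:4]1=[C:6](C(F)(F)F)[C@@:2]1([Cl:7])[Cl:1]`. The step drawn here, read from left to right, is an addition of a singlet carbene to an alkyne (a cyclopropene forms). The left side holds two separate molecules: dichlorocarbene, whose carbon C2 has two neighbours, and the alkyne, an open chain with the ester at one end and the trifluoromethyl group at the other. The right side holds one molecule, `COC(=O)C[C:4]1=[C:6](C(F)(F)F)[C:2]1([Cl:7])[Cl:1]`, with a ring of three carbon atoms. C2-C4 and C2-C6 are the new bonds. C2 has four neighbours in the product. Nothing breaks as drawn. C4-C6, a triple bond in the alkyne, stands as a double bond in the product. C4 and C6 each have three neighbours there, where the alkyne gives each of them two. Only the level of the energy changes: the geometries are those of B3LYP-D3(BJ)/def2-SVP; each reaction energy is taken between the separate, relaxed molecules of the two sides; electronic energies in the gas phase are used throughout. This step's reaction energy reads -66.5 kcal/mol at B3LYP/def2-SVP and -72.8 kcal/mol at B3LYP-D3(BJ)/def2-SVP; that is a shift of -6.3 kcal/mol. Over 239 counted steps of this class, shifts run from -7.8 kcal/mol to -3.3 kcal/mol in eight cases of ten, with a median of -4.7 kcal/mol; among those counted, this step lies inside that span. Given a further step of the class, take 4.7 kcal/mol off the value at B3LYP/def2-SVP, and the result estimates its reaction energy at B3LYP-D3(BJ)/def2-SVP, give or take 3.1 kcal/mol (how far the span above reaches from its median); it is the shift's spread that the margin measures: how near either level comes to the true value is another matter. On this step: -66.5 kcal/mol less 4.7 kcal/mol gives -71.2 kcal/mol; the value computed at B3LYP-D3(BJ)/def2-SVP is -72.8 kcal/mol, 1.6 kcal/mol away, inside the margin.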